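A: Read the reactant as drawn, `C[C@@H:4](c1cccc(Cl)c1)/[CH:1]=[CH:6]\[CH:9]=[CH2:5]`. C4 carries H4, a methyl group and the chlorophenyl ring, with the chlorine in the meta position. C4 is joined to C1, and the chain runs on through C6 and C9 to the methylene end C5.

B: And what must change to reach `C/[C:4](c1cccc(Cl)c1)=[CH:1]\[CH:6]=[CH:9]/[CH3:5]`?

A: H4-C4 breaks and H4-C5 forms. C4-C1 rises to a double bond, and C1-C6 drops to a single bond. C6-C9 rises to a double bond, and C9-C5 drops to a single bond. C5 ends as a methyl group.

B: How high would one put the climb from the structures alone?

A: The forecaster reasoned that the aryl and methyl groups on the carbon giving up the hydrogen should stabilise the radical-like character it was expected to take on at the saddle point. It reasoned that the barrier should therefore lie somewhat under that of the unsubstituted parent shift. The chlorine was thought to be a spectator. The forecaster thought that reaching the compact geometry would cost something and would offset part of that help.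

B: And the reaction energy?

A: The forecaster expected the product to be the more stable side. It reasoned that the new double bond would be conjugated with the ring and trisubstituted, and that the terminal alkene would become an internal one.

B: State the convention.

A: Here, barriers are counted from the reactant at its lowest located minimum; unless something else is named they are given in electronic energy, in the gas phase, at ωB97M-V/def2-TZVP//B3LYP-D3(BJ)/def2-SVP. For this shift the calculation finds a 37.1 kcal/mol barrier in electronic energy above the reactant at its lowest located minimum at ωB97M-V/def2-TZVP//B3LYP-D3(BJ)/def2-SVP in the gas phase.

B: Against the estimate?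

A: The blind forecast of 31.0 kcal/mol for the barrier in electronic energy above the reactant at its lowest located minimum at ωB97M-V/def2-TZVP//B3LYP-D3(BJ)/def2-SVP in the gas phase was 6.1 kcal/mol too low.

B: Is there another starting point?

A: Yes, the path's own end point yields a 34.6 kcal/mol barrier in electronic energy above the minimum at the reactant end of the path at ωB97M-V/def2-TZVP//B3LYP-D3(BJ)/def2-SVP in the gas phase.

B: What do the other levels say?

A: Side by side, on the geometries optimised at B3LYP-D3(BJ)/def2-SVP, the saddle point's and those of the minima on both sides, the barrier in electronic energy above the reactant at its lowest located minimum in the gas phase comes to 32.7 kcal/mol at B3LYP-D3(BJ)/def2-SVP, 36.1 kcal/mol at M06-2X/6-311+G(d,p), 35.5 kcal/mol at M06-2X/6-31G(d), 30.7 kcal/mol at PBE0-D3(BJ)/def2-SVP and 37.1 kcal/mol at ωB97M-V/def2-TZVP.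

B: And a solvent model?

A: For the polar medium, going from the gas phase to the SMD (solvation model based on density) continuum model of acetonitrile at B3LYP-D3(BJ)/def2-SVP, in electronic energy, moves the barrier, counted from the reactant at its lowest located minimum, by 0.3 kcal/mol, which counts as about the same. With the other medium, going from the gas phase to the SMD (solvation model based on density) continuum model of toluene at B3LYP-D3(BJ)/def2-SVP, in electronic energy, moves the barrier, counted from the reactant at its lowest located minimum, by 0.0 kcal/mol, which counts as about the same.

B: That leaves the energy of reaction.

A: Between the two sides the computed result is a reaction energy of -4.7 kcal/mol in electronic energy between the separate, relaxed molecules of the two sides at ωB97M-V/def2-TZVP//B3LYP-D3(BJ)/def2-SVP in the gas phase. On that quantity, the blind forecast of -6.0 kcal/mol for the reaction energy in electronic energy between the separate, relaxed molecules of the two sides at ωB97M-V/def2-TZVP//B3LYP-D3(BJ)/def2-SVP in the gas phase was 1.3 kcal/mol too low, which counts as a hit.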